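In `C[C:7]#[N+:8][O-:6].CC(=O)O[C:5]1=[CH:9]CCC1>>CC(=O)O[C@@:5]12CCC[C@@H:9]1[O:6][N:8]=[C:7]2C`, the bonds to be made are C7-C5 and O6-C9. The step drawn here, read from left to right, is a 1,3-dipolar cycloaddition of a nitrile oxide to an alkene. The nitrile oxide `C[C:7]#[N+:8][O-:6]` is a chain of three heavy atoms, C7, N8 and O6, with a methyl group on C7. C7 is triple-bonded to N8, N8 carries the formal positive charge, and O6 carries the formal negative charge. The alkene `CC(=O)O[C:5]1=[CH:9]CCC1` is a carbocycle of five atoms with a double bond between C5 and C9. C5 bears the acetoxy group through its ester oxygen, C9 bears one hydrogen, and three methylene groups complete the ring. The product `CC(=O)O[C@@:5]12CCC[C@@H:9]1[O:6][N:8]=[C:7]2C` is a neutral bicycle with no formal charges, in which a new ring of five atoms, C5, C9, O6, N8 and C7, is fused to the carbocycle through C5-C9. C5-C9 drops to a single bond, and C7-N8 drops to a double bond. No bond is gone outright. C5 has four bonds to heavy atoms: the acetoxy oxygen, C7, C9 and a ring methylene carbon. C9 is bonded to O6, C5, a ring methylene carbon and one hydrogen. Both C5 and C9 are drawn as stereocentres. The comparison is of electronic energies in the gas phase; by reaction energy is meant the difference between the separate, relaxed molecules of the two sides; the geometries come from B3LYP-D3(BJ)/def2-SVP and stay the same at both levels. At B3LYP-D3(BJ)/def2-SVP this step's reaction energy is -45.7 kcal/mol; at ωB97M-V/def2-TZVP it is -52.8 kcal/mol; that is a shift of -7.1 kcal/mol. Over 1,539 counted steps of this class, the shift has a median of -7.2 kcal/mol, eight of ten from -9.6 kcal/mol to -5.8 kcal/mol; among those counted, this step lies inside that span. For a further step in this class, the reaction energy at ωB97M-V/def2-TZVP is estimated as the one at B3LYP-D3(BJ)/def2-SVP less 7.2 kcal/mol, with a margin of 2.4 kcal/mol, that span's farthest reach from its median; what the margin covers is the shift's spread among the counted steps, not the error of either level. Applied to this step, the rule turns -45.7 kcal/mol into -52.9 kcal/mol (less 7.2 kcal/mol), where ωB97M-V/def2-TZVP gives -52.8 kcal/mol, 0.1 kcal/mol away, inside the margin.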